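`CC(C)C[C:3]1=[C:5](C#N)[C@@H:8]2O[C@H:1]1[CH:9]=[CH:6]2`

Look at the substituents: an isobutyl group sits on C3 and a cyano group on C5, and those two carbons are joined by a double bond. Here is the molecule, with its reacting atoms numbered: `CC(C)C[C:3]1=[C:5](C#N)[C@@H:8]2O[C@H:1]1[CH:9]=[CH:6]2`. What lies next to that double bond? C3 is bonded to the bridgehead C1 and C5 to the bridgehead C8. Each bridgehead carries one hydrogen, and the two share an oxygen bridge. The third bridge is C9 and C6, a second double bond with nothing on it but hydrogens: C9 hangs on C1, C6 on C8. So you have two carbon bridges between the same two bridgeheads, one bearing both groups, the other bare. Which one can leave? Either can, and that is the fork.

On one path C8-C5 and C1-C3 break: `CC(C)C[C:3]1=[C:5](C#N)[C@@H:8]2O[C@H:1]1[CH:9]=[CH:6]2>>CC(C)C[C:3]#[C:5]C#N.o1[cH:8][cH:6][cH:9][cH:1]1`. The substituted bridge departs as an open chain with a triple bond between C3 and C5, and the bridgeheads stay behind with the oxygen in `[cH:9]1[cH:6][cH:8]o[cH:1]1`. On the other path C8-C6 and C1-C9 break: `CC(C)C[C:3]1=[C:5](C#N)[C@@H:8]2O[C@H:1]1[CH:9]=[CH:6]2>>CC(C)C[c:3]1[c:5](C#N)[cH:8]o[cH:1]1.[CH:6]#[CH:9]`. Now the bare bridge departs as `C#C`, and the ring that stays is `CC(C)Cc1cocc1C#N`, still carrying both groups. You see that a furan ring is left in both cases.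

What should these structures lead you to expect? Before any number, here is a blind forecast. The forecaster reasoned that the distinction must come from the bridge that leaves. It reasoned that the cyano group on C5 would take developing electron density into its own pi system. A carbon bearing that group should stabilise the partly broken bonds far better than a bare vinylic carbon would. Breaking C1-C3 and C8-C5 should therefore profit from the cyano group, whereas C1-C9 and C8-C6 would have no such help. The forecaster argued that a conjugated cyanoalkyne would be a better leaving fragment than bare acetylene. The forecaster expected that the substituted bridge would depart with the lower barrier. The forecaster judged that the margin could be given as one definite figure.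

Unless something else is named, an energy here is an electronic energy at ωB97M-V/def2-TZVP on geometries from B3LYP-D3(BJ)/def2-SVP in the gas phase, and a barrier is counted from the reactant at its lowest located minimum. On the choice of bridge, the blind forecast that the loss of more substituted bridge path would have the lower barrier holds: the barrier in electronic energy above the reactant at its lowest located minimum at ωB97M-V/def2-TZVP//B3LYP-D3(BJ)/def2-SVP in the gas phase on the loss of less substituted bridge path, 43.3 kcal/mol, is higher than that on the loss of more substituted bridge path, 39.9 kcal/mol. The blind forecast of 6.0 kcal/mol for the gap by which the loss of more substituted bridge path would lie below the other, both barriers taken in electronic energy above the reactant at its lowest located minimum at ωB97M-V/def2-TZVP//B3LYP-D3(BJ)/def2-SVP in the gas phase, came out 2.6 kcal/mol too large.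

Now follow each path to its transition state. How far have the bonds gone there? By bond order is meant the Wiberg bond order in the IAO basis, at B3LYP-D3(BJ)/def2-SVP. Start with the path that sheds C3 and C5. C8-C5 has covered 68% of the way to its product bond order at the transition state of the loss of more substituted bridge path, and C1-C3 has covered 51% of the way to its product bond order. At the transition state of the loss of more substituted bridge path, C8-C5 is further along than C1-C3. Now turn to the path that sheds C9 and C6, the bridge with no groups on it. C8-C6 has covered 58% of the way to its product bond order at the transition state of the loss of less substituted bridge path, and C1-C9 has covered 64% of the way to its product bond order.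

You have both barriers already, so what does the comparison come to? The loss of more substituted bridge path is favoured over the loss of less substituted bridge path, of the paths computed. In numbers, the barrier in electronic energy above the reactant at its lowest located minimum at ωB97M-V/def2-TZVP//B3LYP-D3(BJ)/def2-SVP in the gas phase of the loss of less substituted bridge path lies 3.4 kcal/mol above that of the loss of more substituted bridge path.

What sets the two transition states apart? Ask one question at a time. How far have the breaking bonds come overall? The mean share of their change in bond order that the two breaking bonds have made at the transition state of the loss of more substituted bridge path, 59%, and that at the transition state of the loss of less substituted bridge path, 61%, are about the same. How evenly do the two bonds of each path move? The synchronicity at the transition state of the loss of less substituted bridge path, 0.95, is larger than that at the transition state of the loss of more substituted bridge path, 0.86. Where do the two saddle points stand on their paths? The transition state of the loss of more substituted bridge path is central, and the transition state of the loss of less substituted bridge path is late. And the two sides of each reaction, once the molecules are apart? The reaction energy in electronic energy between the separate, relaxed molecules of the two sides at ωB97M-V/def2-TZVP//B3LYP-D3(BJ)/def2-SVP in the gas phase on the loss of more substituted bridge path, 16.8 kcal/mol, is lower than that on the loss of less substituted bridge path, 18.7 kcal/mol. One last comparison sets the two barriers side by side once more: the barrier in electronic energy above the reactant at its lowest located minimum at B3LYP-D3(BJ)/def2-SVP in the gas phase on the loss of less substituted bridge path, 38.5 kcal/mol, is higher than that on the loss of more substituted bridge path, 32.5 kcal/mol.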